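Take the reactant end of the path, where every bond is still as drawn on the left of this scheme: `COC(=O)[C:7]1=[CH:5][C@@H:8]2[C@@](C)(Cl)C[C@H:9]1[O:3][C:6]2=O>>COC(=O)[C:7]1=[CH:9]C[C@](C)(Cl)[CH:8]=[CH:5]1.O=[C:6]=[O:3]`. The step drawn here, read from left to right, is a retro-Diels-Alder loss of carbon dioxide from the bicyclic adduct of a 2-pyrone and an alkene.

The reactant is built on a six-membered carbon ring, and a lactone bridge of two atoms spans that ring. Going round the ring, C7 carries the methyl ester group and is double-bonded to C5. C5 bears a hydrogen and is joined to the bridgehead C8, which also bears a hydrogen. Next to C8 stands a quaternary carbon with a methyl group and a chlorine atom on it. That carbon is joined to a methylene carbon, and the methylene carbon to the second bridgehead, C9, which bears a hydrogen and closes the ring back to C7. The bridge runs from C8 to the carbonyl carbon C6, on to the oxygen O3, and from O3 to C9.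

Two bonds break in this step: C8-C6 and C9-O3. Each has one end on a bridgehead and the other end in the bridge. C6, its carbonyl oxygen and O3 leave as `O=[C:6]=[O:3]`, and in that molecule O3-C6 rises to a double bond. In the ring, C8-C5 rises to a double bond, C7-C9 rises to a double bond, and C5-C7 drops to a single bond.

The ring that stays behind is `COC(=O)[C:7]1=[CH:9]C[C@](C)(Cl)[CH:8]=[CH:5]1`. It is a six-membered carbon ring with two double bonds, and a single bond links them. The ester group stands on C7, directly between C5 and C9, so it ends up on a carbon of the new diene. The quaternary carbon keeps its methyl group and its chlorine atom and sits beside C8, which is now a doubly bonded ring carbon. The methylene carbon sits beside C9 and stays as it was. C5, C8 and C9 each keep their one hydrogen. These are the atoms that the path carries from the left of the scheme to the right.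

Counted from the minimum at the reactant end of the path, the energies are electronic, at B3LYP-D3(BJ)/def2-SVP in the gas phase; how far a bond has come is measured by the share made of its change in Wiberg bond order from end to end of the path. 31.5 kcal/mol up to the saddle point, -10.5 kcal/mol from end to end of the path. The saddle point in numbers: C8-C6 1.84 Å (bond order 0.54) and C9-O3 2.11 Å (bond order 0.30). There the two breaking bonds have come 54% of their way on the mean; in its class, 246 steps computed alike, the median is 54% and eight of ten lie between 53% and 55%: this step lies at that median. These steps split at their median reaction energy, -9.5 kcal/mol: the more downhill half has its saddle points at a median of 54%, the other half at 54%: within a point of each other: in this class the two halves do not part; this step is of the more downhill half. Three classes, computed alike and ordered by their median reaction energies, each with that median and, behind it, the median of how far the bonds have come at its saddle points: 101 steps of the kind a gas-phase shift of a hydrogen from oxygen to silicon within the Lewis adduct of a silylene with a single water or alcohol molecule, the second half of the insertion into the O-H bond: -55.2 kcal/mol, 60%; this step's own class, 246 steps: -9.5 kcal/mol, 54%; 328 steps of the kind a loss of carbon monoxide from a furan-2,3-dione to an alpha-oxoketene: +19.0 kcal/mol, 68%. Of every 100 steps of this step's class 0 have the bond in C8-C6's place further along at the saddle point, 100 the one in C9-O3's place, and in 0 the two are level or no call can be made; in this step C9-O3 is the further along. Eight of ten or more of the steps of this step's class keep within one point of its median; allow for as much on a next step of the class.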